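The question is how high the barrier of the step `FC(F)(F)[C:3]#[N+:1][S-:6].C[C:8](c1cccs1)=[O:2]>>C[C@:8]1(c2cccs2)[C:3](C(F)(F)F)=[N:1][S:6][O:2]1` stands at each level of theory, and how far that number differs from level to level.

Two bonds have to form, C3-C8 and S6-O2, and no bond is marked to break outright. C8-O2 drops to a single bond. C3-N1 is drawn triple on the left of the arrow and double on the right. In the partner `FC(F)(F)[C:3]#[N+:1][S-:6]`, C3 bears the trifluoromethyl group and N1 stands between C3 and S6, with a formal plus charge on N1 and a formal minus charge on S6. In the partner `C[C:8](=[O:2])c1cccs1`, C8 bears a methyl group and a thiophene ring and is double-bonded to O2. The product `C[C@@:8]1(c2cccs2)[O:2][S:6][N:1]=[C:3]1C(F)(F)F` contains a new five-membered ring and carries no formal charges. Going round that ring, C8 is joined to C3, C3 to N1, N1 to S6, S6 to O2, and O2 back to C8. As drawn, from left to right, this step is a 1,3-dipolar cycloaddition of a nitrile sulfide to a carbonyl group. This way round is one of two ways in which these two partners could add; calculation alone does not settle which way such partners take in an experiment.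

The saddle point and the minima on both sides were optimised at B3LYP-D3(BJ)/def2-SVP, and every other level here is a single point on those geometries. The level is B3LYP-D3(BJ)/def2-SVP in the gas phase, the energies are given in electronic energy and a barrier is counted from the separated molecules, unless something else is named. What does a change of basis set alone do to the barrier, and what does a change of both functional and basis set do?

Taking the basis set alone, from B3LYP-D3(BJ)/def2-SVP to B3LYP-D3(BJ)/6-31G(d)//B3LYP-D3(BJ)/def2-SVP the barrier, counted from the separated molecules, moves by 0.4 kcal/mol: the two values count as about the same; both barriers are in electronic energy in the gas phase. Turning then to the other functional with its own basis set, from B3LYP-D3(BJ)/def2-SVP to ωB97X-D/def2-TZVP//B3LYP-D3(BJ)/def2-SVP the barrier, counted from the separated molecules, rises by 7.0 kcal/mol; both barriers are in electronic energy in the gas phase.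

How high is the barrier itself at each of these levels? The starting value is a 14.3 kcal/mol barrier at B3LYP-D3(BJ)/def2-SVP in the gas phase, in electronic energy, above the separated molecules. Next in the same order stands a 14.7 kcal/mol barrier at B3LYP-D3(BJ)/6-31G(d)//B3LYP-D3(BJ)/def2-SVP in the gas phase, in electronic energy, above the separated molecules. The third value is a 21.3 kcal/mol barrier at ωB97X-D/def2-TZVP//B3LYP-D3(BJ)/def2-SVP in the gas phase, in electronic energy, above the separated molecules.

Where does the ring product lie relative to the two starting molecules? The calculation assigns the step a reaction energy of -15.9 kcal/mol at B3LYP-D3(BJ)/def2-SVP in the gas phase, in electronic energy, between the separate, relaxed molecules of the two sides. Next in the same order comes a reaction energy of -16.8 kcal/mol at B3LYP-D3(BJ)/6-31G(d)//B3LYP-D3(BJ)/def2-SVP in the gas phase, in electronic energy, between the separate, relaxed molecules of the two sides. The third value is a reaction energy of -21.3 kcal/mol at ωB97X-D/def2-TZVP//B3LYP-D3(BJ)/def2-SVP in the gas phase, in electronic energy, between the separate, relaxed molecules of the two sides. Outside that comparison, for steps of this kind the more reliable ωB97M-V/def2-TZVP puts the reaction energy about 5 kcal/mol lower than ωB97X-D/def2-TZVP does, which would make it about -26 kcal/mol for this step. ωB97M-V/def2-TZVP also gives this step a barrier of 17.0 kcal/mol, though there it is not clearly the better level.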